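`CO[C@@]1(C)c2c(C=C(C)C)ccc([CH:6]=[O:7])c2C[C@@H]1O.[MnH:5]<-1<-2(<-[P:4](CC[NH:3]1CC[P:1]2(C)C)(C)C)(<-[C-]#[O+])<-[C-]#[O+]`

We begin with what sits next to the metal: the hydrogen H5 on Mn5, the amine nitrogen N3 with its hydrogen H3, and the phosphorus atoms P1 and P4, and here is the whole step on the board: `CO[C@@]1(C)c2c(C=C(C)C)ccc([CH:6]=[O:7])c2C[C@@H]1O.[MnH:5]<-1<-2(<-[P:4](CC[NH:3]1CC[P:1]2(C)C)(C)C)(<-[C-]#[O+])<-[C-]#[O+]>>CO[C@@]1(C)c2c(C=C(C)C)ccc([CH2:6][O-:7])c2C[C@@H]1O.[Mn+:5]<-1<-2(<-[C-]#[O+])(<-[P:4](C)(CC[NH:3]2CC[P:1]1(C)C)C)<-[C-]#[O+]`. What happens here is the shift of a hydride from a pincer complex of manganese to a carbonyl group, as far as the ion pair. An arrow in the drawing is a bond whose two electrons come from the ligand. Both geometries and energies were computed with a neural network potential, OrbMol v2. In the starting complex Mn5 bears two carbon monoxide ligands and an amine pincer with two dimethylphosphino arms. Through Mn5, N3 shares a five-membered ring with P1 and another with P4.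

The partner is an aromatic aldehyde, with C6 on a benzene ring and O7 doubly bonded to C6. That benzene ring is fused to a five-membered carbon ring bearing a methoxy group, a methyl group and a hydroxyl group, and it also carries a branched alkenyl group. At the start the two molecules form one complex. As the drawing has it, C6-H5 forms, and Mn5-H5 breaks. In the end drawing C6 bears the former H5 and a negatively charged O7, and Mn5 carries a positive charge, with both carbon monoxide ligands and the pincer still in place.

Now we put our questions on the board. How far has H5 left Mn5 and reached C6 at the top of the barrier? Does H5 travel in a straight line between them? Does H3 already reach O7 there, or has it stayed with N3? Does the pincer keep its grip on Mn5? Does H5 part from the metal entirely in the final form, and do the two ions drift apart? How tall is the barrier, and where does the final form lie against the start?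

We take the starting form first. Bond lengths at the start and the end are left out, as too few were checked. We move on to the saddle point, and we follow the travelling hydrogen. C6-H5 stands at 1.64 Å at the top of the barrier, and Mn5-H5 is 1.68 Å at the top of the barrier. The angle Mn5-H5-C6 is 147° at the top of the barrier, and O7-C6 stands at 1.24 Å at the top of the barrier. Now we look at the amine side. O7···H3 is 1.85 Å at the top of the barrier, while N3-H3 measures 1.03 Å at the top of the barrier. We check the pincer next. Mn5-N3 reads 2.14 Å at the top of the barrier. Mn5-P1 is 2.25 Å at the top of the barrier, and Mn5-P4 is 2.25 Å at the top of the barrier. Then we look at the final form. At the end H3 is still on N3 and holds O7, and the two ions lie together as a pair. At the end H5 still bridges to Mn5, though no bond is drawn.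

Now we turn to the energies. OrbMol v2 approximates ωB97M-V/def2-TZVPD; a small network taught at that level on like steps corrected the electronic energies. The complex was treated as a singlet at all three points. Barriers are counted from the first minimum, as gas-phase electronic energy. The path from there takes a climb of 4.4 kcal/mol to the saddle point. One arrangement and conformer of the partners was followed, and a lower one may exist. End minus start comes to 0.9 kcal/mol, and the two count as level. The electronic energies include no zero-point energy, while a hydrogen moves in this step. This is a single step of the cycle, from a complex treated as already formed.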